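Which groups sit at the reacting atoms? In `[CH:6]#[N+:9][S-:4]` a lone hydrogen is the whole substituent on C6, and S4 carries nothing beyond N9. In `C[CH:2]=[CH2:7]`, propene, C2 bears a methyl group and a hydrogen, while C7 is a bare methylene end. The step as drawn is `[CH:6]#[N+:9][S-:4].C[CH:2]=[CH2:7]>>C[C@@H:2]1[S:4][N:9]=[CH:6][CH2:7]1`. The step drawn here, read from left to right, is a 1,3-dipolar cycloaddition of a nitrile sulfide to an alkene.

What does each molecule bring to the step? The nitrile sulfide is an open chain of three heavy atoms, carbon, nitrogen and sulfur, with C6 triply bonded to N9. N9 bears a formal positive charge and S4 a formal negative charge. The alkene has one carbon-carbon double bond, C7-C2, and its two ends are unlike: one carries the methyl group, the other two hydrogens. Neither molecule holds a ring.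

Which bonds change? Two bonds form, and each joins an end of the chain to an end of the alkene. C6-C7 is a new bond. S4-C2 is the other new bond, and it puts sulfur on the methyl-bearing carbon. C6-N9 drops to a double bond, and C7-C2 drops to a single bond. The link between nitrogen and sulfur is drawn single on both sides.

What is new in the product? `C[C@H:2]1[CH2:7][CH:6]=[N:9][S:4]1` is a five-membered ring of C2, S4, N9, C6 and C7, uncharged as drawn. C2 is now a stereocentre bearing the methyl group, one hydrogen, S4 and C7, and the drawing gives one configuration at it.

The geometries come from B3LYP-D3(BJ)/def2-SVP; the barriers, electronic energies in the gas phase, count from the separated molecules. This step's barrier is 4.4 kcal/mol at B3LYP-D3(BJ)/def2-SVP and 6.2 kcal/mol at B3LYP-D3(BJ)/def2-TZVP: it moves by +1.8 kcal/mol. Eight of ten of the 462 steps of its class computed alike show a move between +2.2 kcal/mol and +4.2 kcal/mol, with a median of +3.0 kcal/mol: this step lies under the lower end of that span. For a next step of this class computed alike: add the class's median to the barrier at B3LYP-D3(BJ)/def2-SVP and allow for 1.2 kcal/mol: in eight of ten or more of these steps the sum lay that near the barrier at B3LYP-D3(BJ)/def2-TZVP. On this step itself 4.4 kcal/mol with the median added gives 7.4 kcal/mol, 1.2 kcal/mol from the 6.2 kcal/mol at B3LYP-D3(BJ)/def2-TZVP: within that allowance; that allowance is the span's longer side: a step can lie beyond the nearer end of the span and within the allowance; taken as it is, the barrier at B3LYP-D3(BJ)/def2-SVP misses that at B3LYP-D3(BJ)/def2-TZVP by 1.8 kcal/mol; this step is one of the 462 steps counted.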